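Two partners stand on the left of this step. In `CC(=O)[C:9]#[N+:1][S-:8]` an acetyl group stands on C9, and C9 is joined by a triple bond to N1. N1 carries a formal positive charge and is bonded to S8, which carries a formal negative charge and ends the chain. The two ends of the chain C9, N1, S8 are therefore C9, with the acetyl carbonyl directly beside it, and S8, which bears no substituent at all.

In `CC/[CH:4]=[CH:7]/C=O` the atoms that react are the two carbons of the double bond. C4 bears an ethyl group and one hydrogen. C7 bears a formyl group and one hydrogen, so the carbon-oxygen double bond of the aldehyde stands next to the carbon-carbon double bond. The latter is drawn trans, with the ethyl and formyl groups on opposite sides.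

The product is `CC[C@H:4]1[C:9](C(C)=O)=[N:1][S:8][C@@H:7]1C=O`. Reading its ring atom by atom gives C4, C9, N1, S8, C7 and back to C4: a five-membered ring that holds one nitrogen and one sulfur. Three of its atoms come from the sulfur-bearing partner and two from the aldehyde. Two bonds form: C9-C4 joins the acetyl-bearing carbon to the ethyl-bearing carbon, and S8-C7 joins sulfur to the formyl-bearing carbon. The drawing thus fixes the pairing, C9 with C4 and S8 with C7; the opposite pairing, C9 with C7 and S8 with C4, is absent from this step. The triple bond C9-N1 drops to a double bond, and C4-C7 drops to a single bond. The nitrogen-sulfur link stays in place, and the product as drawn has no formal charges on N1 or S8. C4 and C7 are stereocentres in the product. Both new bonds arise in the same step, across a single saddle point.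

What remains is the height of that saddle point. No structure was relaxed in a solvent: each number there rests on single points at the gas-phase geometries and is set against the gas phase; energies are electronic, at B3LYP-D3(BJ)/def2-SVP, the barrier counted from the complex of the two partners; 0.5 kcal/mol or less counts as about the same. The calculation gives this step a barrier of 8.5 kcal/mol in the gas phase. In acetonitrile the conductor-like model lowers the barrier by 1.5 kcal/mol and SMD lowers it by 1.0 kcal/mol. In toluene the conductor-like model lowers the barrier by 0.8 kcal/mol and SMD lowers it by 0.1 kcal/mol: the second counts as about the same as in the gas phase. In the conductor-like model the barrier comes out 0.7 kcal/mol lower in acetonitrile than in toluene. Charges are IAO charges. The labelled atoms are, as drawn, C9, N1 and S8 of the sulfur-bearing partner and C4 and C7 of the aldehyde; at them C9-C4 and S8-C7 form, C9-N1 drops from a triple to a double bond, and C4-C7 drops to a single bond. Signs aside, the labelled atoms bear 0.14 e more charge at the transition state than at the reactant end of the path. Of every 100 steps computed alike whose labelled atoms bear over 0.10 e more charge, signs aside, at the transition state, acetonitrile in the conductor-like model lowers the barrier in 62, leaves it about the same in 21 and raises it in 17: this step is one of the 62 with the lower barrier; in SMD acetonitrile lowers this step's barrier.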